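Two neighbouring carbons carry the groups that matter in `C[C:7](C)([C:2](=O)O)[C@H:5](C)N>>C[C:7](C)=[C:5](C)N.O=[CH:2]O`. C5 bears a methyl group, an amino group and the hydrogen H5. C7 is bonded to C5 and bears two methyl groups and the carboxyl carbon C2. C2 holds one doubly bonded oxygen and one hydroxyl oxygen. Comparing the two sides of the reaction, C2-H5 forms, C5-H5 breaks and C7-C2 breaks, while C7-C5 rises to a double bond. One bond forms and two break, all in the same step. Read from the reactant, C5 gives up a hydrogen and C7 gives up a carbon, one from each of two adjacent atoms. The carboxyl carbon leaves C7 and takes H5 with it. The products are formic acid, `O=[CH:2]O`, and `C[C:7](C)=[C:5](C)N`, in which C5 keeps its amino and methyl groups and C7 keeps its two methyl groups. The new double bond therefore carries four substituents: one amino group and three methyl groups. The atoms C2, H5, C5 and C7 are the reacting atoms, and at the transition state they form a ring of four atoms.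

From these structures one would expect a hydride shift from C5 to C2 coupled to cleavage of C7-C2. The forecaster reasoned that the ring of four reacting atoms would force an awkward transition state and push the barrier up. The forecaster argued that the amino group on C5 would be the main helper. It reasoned that the nitrogen lone pair could delocalize positive character on C5, and that this would be the only real lowering influence. The carboxyl carbon was thought to be a reasonable acceptor of the hydride. Even with that help the forecaster expected the four-centre transfer to remain a demanding step. The forecaster expected a single transition state, with all the bond changes in one stage. It reasoned that H5 would be drawn away from C5 as positive charge built there. The new C2-H5 bond should be only partly formed at the saddle. The forecaster concluded that C5-H5 would change before C2-H5. It judged that the transition state would be central.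

The calculation now takes over, and two conventions apply from here on. The level is B3LYP-D3(BJ)/def2-SVP in the gas phase and the energies are given in electronic energy, unless something else is named; a barrier is counted from the minimum at the reactant end of the path. Charges are IAO charges and bond orders are Wiberg bond orders in the IAO basis.

How many stages does the path have? The blind forecast that the path would run in one stage holds: the path runs in one stage. Three bonds are the ones to watch, C2-H5, C5-H5 and C7-C2, and at 2% of the stretch of the path in which the bonds change the electronic energy at B3LYP-D3(BJ)/def2-SVP in the gas phase is 29.8 kcal/mol above the minimum at the reactant end of the path, with C2-H5 at 1.87 Å (bond order 0.06), C5-H5 at 1.23 Å (0.82), C7-C2 at 1.54 Å (0.92).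

Where does the transition state lie? The transition state comes at 25% of the stretch of the path in which the bonds change. The blind forecast that the transition state would be central holds: judged by how far the bond changes have come, the transition state is central. The saddle point comes with a barrier in electronic energy above the minimum at the reactant end of the path at B3LYP-D3(BJ)/def2-SVP in the gas phase that comes to 65.7 kcal/mol. Beside it stands a barrier in electronic energy above the minimum at the reactant end of the path at ωB97M-V/def2-TZVP//B3LYP-D3(BJ)/def2-SVP in the gas phase that comes to 69.4 kcal/mol. For the height of the saddle, the blind forecast of 62.0 kcal/mol for the barrier in electronic energy above the minimum at the reactant end of the path at B3LYP-D3(BJ)/def2-SVP in the gas phase lies 3.7 kcal/mol under the calculated value.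

Do the bonds change together or one after the other? Taking the two bonds to H5, C5-H5 reaches half of its change at 16% of the stretch of the path in which the bonds change, and C2-H5 reaches half of its change at 19% of that stretch. For the bond between C7 and C2, C7-C2 reaches half of its change at 66% of that stretch. Along the path C7-C2 lags behind C2-H5, and along the path C7-C2 lags behind C5-H5. On the sequence of the two bonds to H5, the blind forecast that C5-H5 would change before C2-H5 along the path stays open: the calculation does not settle it.

The bond to look at next is C7-C2, in the stretch beyond the saddle point: at 75% of the stretch of the path in which the bonds change the electronic energy at B3LYP-D3(BJ)/def2-SVP in the gas phase is 45.8 kcal/mol above the minimum at the reactant end of the path, with C2-H5 at 1.12 Å (bond order 0.89), C5-H5 at 2.43 Å (0.00), C7-C2 at 2.00 Å (0.38). At 75% of that stretch the path is not yet at its end: the energy there lies 29.5 kcal/mol above the minimum at the product end of the path. The step has a 16.3 kcal/mol reaction energy in electronic energy between the minima at the two ends of the path at B3LYP-D3(BJ)/def2-SVP in the gas phase.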